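What was in view before any calculation, and what was hidden? The forecaster saw the step as drawn: `CO[c:7]1c(O)cc[c:2](-c2ccc3c(c2)NC(=O)/C3=C\[C@H]2CCCN2)[cH:3]1.F[C:1](F)F>>CO[C:7]1C(O)=CC=[C:2](c2ccc3c(c2)NC(=O)/C3=C\[C@H]2CCCN2)[C@H:3]1[C:1](F)(F)F`. It saw which atoms are bonded and which bond forms; it saw no energy and no length. In kind, the step is an attack of a small carbon radical on a ring carbon of a six-membered aromatic ring.

What can be read off the drawing? On the left, C3 bears one hydrogen and lies in a six-membered ring between C7, with the methoxy group, and C2, with the aryl substituent. On the right, C3 is bonded to C1 and to that same hydrogen. Each of the ring bonds C7-C3 and C3-C2 becomes single in the drawn product. Two things have to be known beyond this: the height of the barrier and the length of C3-C1 in the transition structure.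

The forecaster reasoned that the electron-poor radical would suit the electron-rich ring. It thought the strong new bond would more than repay what the ring would give up, so the step should release energy clearly. The forecaster expected only a small electronic barrier. It reasoned that entropy would supply the main part of the free energy barrier, since two separate species would have to become one. The forecaster inferred an early transition state from that low barrier. It expected C3-C1 to be long there, well beyond a normal bond.

Which energies are meant, before any is quoted? Barriers start from the separated molecules, as gas-phase free energy (Grimme's treatment of low modes, 1 atm and 298 K). The origin of the coordinates and energies is a neural network potential named OrbMol v2.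

How high is the climb? The calculation shows a barrier of 14.2 kcal/mol. The blind forecast of 10.0 kcal/mol for the barrier turned out 4.2 kcal/mol too low. The path was traced from one starting conformer.

And what separates the two sides of the drawing in energy? Next comes a reaction energy that comes to -7.5 kcal/mol between the isolated, relaxed molecules of the two sides.

What of the geometry? The ring bonds come first, since a length at the transition state needs its neighbours to be read at all. On the left of the drawing, the optimised structure has C7-C3 at 1.38 Å at the reactant end of the path and C3-C2 at 1.40 Å at the start of the path. On the right, it has C7-C3 at 1.50 Å at the path's end, C3-C2 at 1.51 Å at the end of the path and C3-C1 at 1.54 Å in the path's last minimum.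

What stands between these two pictures? Here the calculation finds C7-C3 of length 1.41 Å in the transition structure and C3-C2 at 1.43 Å in the transition structure. The new bond comes out as C3-C1 at 2.17 Å in the transition state. The forecast of 2.33 Å for C3-C1 came out 0.16 Å too long. The potential approximates ωB97M-V/def2-TZVPD. A shift fitted to DFT on similar steps raised the energy of the separated reactants by four tenths of a kcal/mol.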